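`[CH2:9]=[NH+:7][CH2-:2].C[C:8](C)=[CH:1]C(F)F`

The ring of reacting atoms at the saddle point has five members, C2, N7, C9, C8 and C1, and every bond that changes lies within it: `[CH2:9]=[NH+:7][CH2-:2].C[C:8](C)=[CH:1]C(F)F>>C[C:8]1(C)[CH2:9][NH:7][CH2:2][C@@H:1]1C(F)F`. The step drawn here, read from left to right, is a 1,3-dipolar cycloaddition of an azomethine ylide to an alkene. The dipole `[CH2:9]=[NH+:7][CH2-:2]` is a chain of three heavy atoms. C9 is a methylene carbon drawn with a double bond to N7. N7 bears one hydrogen and the formal positive charge. C2 is a methylene carbon joined to N7 by a single bond, and it bears the formal negative charge. The two formal charges cancel, and the molecule is neutral overall. Beyond their bonds to N7, C9 and C2 carry hydrogens alone. The alkene `C[C:8](C)=[CH:1]C(F)F` has its double bond between C8 and C1. C8 bears two methyl groups and no hydrogen. C1 bears one hydrogen and a difluoromethyl group, whose carbon carries two fluorine atoms and one hydrogen. Two bonds form, and each joins an end of the dipole to an end of the alkene. C9-C8 forms between the double-bonded methylene carbon of the dipole and the alkene carbon with the two methyl groups. C2-C1 forms between the carbon with the formal negative charge and the alkene carbon with the difluoromethyl group. C9-N7 drops to a single bond, and C8-C1 drops to a single bond. N7 and C2 are joined by a single bond as drawn on each side of the arrow. No atom leaves, so all the atoms of the two reactants end up in one molecule. The product `C[C:8]1(C)[CH2:9][NH:7][CH2:2][C@@H:1]1C(F)F` is a saturated ring of five atoms, one nitrogen and four carbons. N7 is a neutral secondary amine nitrogen with its one hydrogen, and neither formal charge remains. C8 stands in the ring between C9 and C1 and still bears its two methyl groups. C1 still bears its hydrogen and the difluoromethyl group, and it is the one stereocentre drawn. C9 and C2 remain methylene carbons on either side of N7. The saddle point of this path has the endo shape, with the difluoromethyl group as the reference group. Counted from the complex of the two partners, the energies are electronic, at B3LYP-D3(BJ)/def2-SVP in the gas phase; how far a bond has come is measured by the share made of its change in Wiberg bond order from end to end of the path. The barrier comes to 4.6 kcal/mol, the reaction energy to -56.4 kcal/mol. The saddle point in numbers: C9-C8 2.52 Å (bond order 0.22) and C2-C1 2.52 Å (bond order 0.21). The 263 steps of its class, computed alike, have a median of 26% for how far the two forming bonds have come at the saddle point, and eight of ten lie between 20% and 30%; here it is 22% on the mean: this step lies inside that span. Of these steps the half with a reaction energy of -43.1 kcal/mol or under has its saddle points at a median of 26%, the other half at 26%: within a point of each other: in this class the two halves do not part; this step is of the more downhill half. Beside two other classes computed alike, from the most downhill on, each with its median reaction energy and the median of how far the bonds have come at its saddle points: this step's class, 263 steps: -43.1 kcal/mol, 26%; a 1,3-dipolar cycloaddition of a nitrile oxide to an alkene, 1,493 steps: -34.6 kcal/mol, 26%; a four-electron ring opening of a 1-azetine, 354 steps: -6.3 kcal/mol, 47%. Within 6 points of the median of this step's class: there lie eight of ten or more of its steps, and so much a next step of the class has to allow for. For steps of this kind the more reliable ωB97M-V/def2-TZVP puts the reaction energy about 9 kcal/mol lower than B3LYP-D3(BJ)/def2-SVP does, which would make it about -65 kcal/mol for this step. At ωB97M-V/def2-TZVP the median reaction energy for this step's class would be about -52 kcal/mol in place of -43.1 kcal/mol. At ωB97M-V/def2-TZVP the median reaction energy for the 1,3-dipolar cycloaddition of a nitrile oxide to an alkene would be about -45 kcal/mol in place of -34.6 kcal/mol.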